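Which bonds have to be made and broken in this reaction: `COC(=O)C[C:6]#[N+:5][S-:2].c1csc([C:8]#[CH:1])c1>>COC(=O)C[c:6]1[n:5][s:2][c:8](-c2cccs2)[cH:1]1`?

As drawn, from left to right, this step is a 1,3-dipolar cycloaddition of a nitrile sulfide to an alkyne.

Two bonds have to be made, C6-C1 and S2-C8. Neither exists as drawn on the left: C6 and C1 lie in different molecules, and so do S2 and C8. Nothing has to be broken outright, since every atom keeps the neighbours it already has. The bonds whose order changes are C6-N5 and C1-C8. Each is triple as drawn on the left and, on the right, is a ring bond that is no longer triple.

Let us take the molecules one at a time. The first, `COC(=O)C[C:6]#[N+:5][S-:2]`, has a chain of three atoms at its reacting end. C6 is triple-bonded to N5, which carries a formal positive charge, and N5 is singly bonded to S2, which carries a formal negative charge. C6 also bears a methylene group, and that methylene group carries a methyl ester. The second molecule, `[CH:1]#[C:8]c1cccs1`, is a terminal alkyne. C1 carries its one hydrogen, and C8 carries a thiophene ring, attached through the ring carbon next to the ring sulfur. That five-membered thiophene ring changes none of its bonds.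

What is new in `COC(=O)C[c:6]1[cH:1][c:8](-c2cccs2)[s:2][n:5]1` is a five-membered isothiazole ring of C6, N5, S2, C8 and C1. C6 now bears the methylene group with its ester, C8 the thiophene ring and C1 its hydrogen, and the formal charges on N5 and S2 are gone.

Gas phase, electronic energies, barriers from the separated molecules; the geometries come from B3LYP-D3(BJ)/def2-SVP.

+2.9 kcal/mol: by so much this step's barrier moves from B3LYP-D3(BJ)/def2-SVP, 4.8 kcal/mol, to B3LYP-D3(BJ)/def2-TZVP, 7.7 kcal/mol.

In its class, 298 steps computed alike, the same change comes to +2.4 kcal/mol in the median and to between +1.8 kcal/mol and +3.4 kcal/mol in eight of ten: this step lies inside that span.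

For a next step of this class computed alike: add the class's median to the barrier at B3LYP-D3(BJ)/def2-SVP and allow for 1.0 kcal/mol: so near the sum came to the barrier at B3LYP-D3(BJ)/def2-TZVP in eight of ten or more of these steps.

Tried on this step: 7.2 kcal/mol expected, 7.7 kcal/mol found at B3LYP-D3(BJ)/def2-TZVP: off by 0.5 kcal/mol, inside the allowance.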